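The case under discussion is drawn as `[C@@H]1(c2c(c(ccc2)SCc2ccc3ccccc3c2)CC1)NC[C:6]#[CH:2].C1([N:9]=[N+:3]=[N-:8])CCCCC1>>N(C[c:6]1[n:8][n:3][n:9]([cH:2]1)C1CCCCC1)[C@H]1c2c(CC1)c(ccc2)SCc1ccc2ccccc2c1`. The substrate is a secondary amine. Its nitrogen joins a ring carbon of a fused bicycle to a methylene group, and that methylene is bonded to C6. C6 is triple-bonded to C2, which bears the terminal hydrogen. On the benzene ring of the bicycle, a sulfur atom links to a naphthylmethyl group. In the cyclohexyl azide, N9 bears the cyclohexyl ring, N3 is the central nitrogen and N8 is the terminal one. C2-N9 and C6-N8 are the new bonds. The product carries a five-membered triazole ring.

The reaction is a cycloaddition of an azide to a terminal alkyne that gives the 1,4-triazole.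

The forecaster was shown the structures, the changing bonds, the method and the questions, but no number. The forecaster reasoned that neither partner was especially activated. It thought the distant naphthyl, thioether and indane parts should have little electronic effect on the reacting atoms. The forecaster reasoned that the barrier should come mainly from distorting the azide and bending the alkyne. Contact between the azide and the large aromatic substrate should stabilise the associated partners, and the forecaster thought that some of this contact would be lost at the transition state. The forecaster concluded that this loss would push the barrier up relative to small model partners.

For the geometry, the forecaster expected the two forming bonds to differ only mildly since it judged the alkyne to be barely polarised. The forecaster mistook N9 for the more electrophilic end of the azide, which is in fact the terminal N8, and reasoned that N9 would attack the terminal carbon C2. It expected C2-N9 to be somewhat more advanced. It expected C6-N8 to be the less advanced bond since C6 bore the substituent.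

Structures and energies are those of OrbMol v2 (a neural network potential). The potential approximates ωB97M-V/def2-TZVPD. Energies and geometries both include a correction from a small network taught on similar steps at the potential's target DFT level. The zero is the two partners' complex, with gas-phase electronic energy. GFN2-xTB supplied the Wiberg bond orders and the charges.

How high does the barrier lie? The calculation yields a 26.3 kcal/mol barrier. The blind guess of 22.0 kcal/mol for the barrier lies 4.3 kcal/mol under the calculated value. The overall energy balance of the step is a reaction energy of -67.1 kcal/mol, between the two end minima. The start is one located arrangement of the partners, in one conformer, which need not be the lowest.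

The electronic picture of the saddle point comes next. The two forming bonds appear there with a C2-N9 bond order of 0.26 at the transition state and a C6-N8 bond order of 0.26. The bonds within the partners show a C2-C6 bond order of 2.58, an N9-N3 bond order of 1.49 and an N3-N8 bond order of 2.06.

The lengths complete the comparison. The product side has C2-N9 measuring 1.35 Å at the path's product end and C6-N8 measuring 1.36 Å at the path's end. The optimised saddle point has C2-N9 at 2.12 Å. The guess of 2.14 Å for C2-N9 is 0.02 Å longer than the calculated value. Its partner bond appears with C6-N8 at 2.16 Å at the transition state. The guess of 2.24 Å for C6-N8 is 0.08 Å longer than the calculated value.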